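Two new bonds have to be made in `CC[N+:6](=[CH2:4])[O-:1].c1ccc([N:8]=[C:9]=[S:2])cc1>>CC[N:6]1[CH2:4][S:2]/[C:9](=[N:8]/c2ccccc2)[O:1]1`: C4-S2 and O1-C9. Nothing is drawn as broken outright, yet two double bonds are spent: C4-N6 drops to a single bond, and S2-C9 drops to a single bond. The bond N6-O1 is drawn single on both sides of the arrow, and C9-N8 is drawn double on both sides, so the drawing says nothing of what happens to them.

The step drawn here, read from left to right, is a 1,3-dipolar cycloaddition of a nitrone to an isothiocyanate. This way round at the carbon-sulfur double bond is one of several ways in which these two partners could add: at either double bond of the isothiocyanate group, and either way round at each; calculation alone does not settle which way such partners take in an experiment.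

Take nothing on trust; read the atoms. In `[CH2:4]=[N+:6]([O-:1])CC` the nitrogen N6 carries the ethyl group, the methylene end C4 and the oxygen O1, with a formal positive charge on N6 and a formal negative charge on O1. In `[S:2]=[C:9]=[N:8]c1ccccc1` the central carbon C9 stands between S2 and N8, and N8 carries the phenyl group. The drawn product `CC[N:6]1[CH2:4][S:2]/[C:9](=[N:8]/c2ccccc2)[O:1]1` holds a five-membered ring. That ring runs N6, C4, S2, C9, O1 and back to N6, and N8 stands outside it. In the product, O1 is bonded to N6 and C9, and S2 to C4 and C9. The formal charges on N6 and O1 are gone in the drawn product.

A drawing is only a claim, though. It names the atoms and gives no heights, no distances and no places on the path. From here on, energies are given in electronic energy at B3LYP-D3(BJ)/def2-SVP in the gas phase and a barrier is counted from the complex of the two partners, unless something else is named. Likewise, the bond orders are of Wiberg's kind, in the IAO basis.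

Look at the pair C4 and S2 and the pair O1 and C9: how far apart do they stand on the climb? The point at 24% of the stretch of the path in which the bonds change has an electronic energy at B3LYP-D3(BJ)/def2-SVP in the gas phase of 11.6 kcal/mol above the complex of the two partners, with 2.72 Å for C4-S2 (bond order 0.12), 2.16 Å for O1-C9 (0.18).

Where, then, does the transition state lie? The transition state comes at 51% of the stretch of the path in which the bonds change.

How high does it stand, and does a second level of theory give a like figure? The calculation finds a barrier that comes to 17.2 kcal/mol above the complex of the two partners, in electronic energy at B3LYP-D3(BJ)/def2-SVP in the gas phase. Beside it stands a barrier that comes to 17.4 kcal/mol above the complex of the two partners, in electronic energy at ωB97M-V/def2-TZVP//B3LYP-D3(BJ)/def2-SVP in the gas phase.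

Is that transition state early, central or late? Early or late is judged here by the bond orders: on average the two forming bonds have come 43% of their way at the transition state (early under 40%, late over 60%), which makes it central; the place on the way, in per cent of the stretch, is a second measure. The path runs in one stage.

And further along, what has become of C4 and S2, of O1 and C9? The point at 96% of the stretch of the path in which the bonds change has an electronic energy at B3LYP-D3(BJ)/def2-SVP in the gas phase of 1.2 kcal/mol above the complex of the two partners, with 2.03 Å for C4-S2 (bond order 0.85), 1.41 Å for O1-C9 (0.96).

From the point at 96% of that stretch the energy has 4.6 kcal/mol yet to fall to the minimum at the product end of the path. The step has a reaction energy that comes to -3.4 kcal/mol between the minima at the two ends of the path, in electronic energy at B3LYP-D3(BJ)/def2-SVP in the gas phase. B3LYP-D3(BJ)/def2-SVP puts this step's reaction energy too high: on the same geometries ωB97M-V/def2-TZVP gives -11.5 kcal/mol.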